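`O=[N+]([O-])c1ccc([C:4](=[O:2])[SiH3:6])cc1`

In the reactant, the carbonyl carbon C4 bears the double-bonded oxygen O2 and a silyl group whose silicon, Si6, carries three hydrogens; its third substituent is a six-membered aromatic ring with a nitro group in the para position, drawn with a formal plus charge on nitrogen and a formal minus charge on one of its oxygens. The step as drawn is `O=[N+]([O-])c1ccc([C:4](=[O:2])[SiH3:6])cc1>>O=[N+]([O-])c1ccc([C:4][O:2][SiH3:6])cc1`. The step drawn here, read from left to right, is a 1,2-shift of silicon from carbon to oxygen in an acylsilane. One neutral molecule stands on each side of the arrow, and the two are isomers. On the left, Si6 is bonded to the carbonyl carbon, and O2 is a terminal oxygen with a single neighbour. On the product side a new bond, Si6-O2, joins the silicon to that oxygen. The bond Si6-C4 breaks in the same step, and C4-O2 drops to a single bond. O2 becomes a two-coordinate bridge between C4 and Si6, a silyloxy oxygen. C4 passes from three neighbours to two: it is drawn with just two single bonds, to the ring and to O2, and this divalent carbon makes the product a carbene.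

Throughout this class one molecule becomes another; each reaction energy is the difference between the reactant and the product, each at its lowest located minimum: what the product side has, less what the reactant side has; a single level serves throughout, B3LYP-D3(BJ)/def2-SVP in the gas phase, for geometries and harmonic frequencies too; each species counts as an ideal gas at 1 atm, 298.15 K. This step's reaction energy: 32.9 kcal/mol in electronic energy, 32.4 kcal/mol in free energy; the correction is -0.5 kcal/mol. The number of molecules stays the same, so translation and nearly all rotation carry over: the entropy term alone comes to -0.2 kcal/mol; zero-point energy and thermal enthalpy make up the other -0.3 kcal/mol of the correction. Across all classes, over 14,077 computed steps in which one molecule becomes another (none larger than 26 non-hydrogen atoms), the median correction is 0.0 kcal/mol, four in five from -1.7 kcal/mol to +2.8 kcal/mol; without a class to go by, the estimate is the electronic reaction energy itself, give or take 2.8 kcal/mol. The 105 steps counted for this class have their median correction at -0.8 kcal/mol, and four in five of the corrections lie between -1.5 kcal/mol and -0.1 kcal/mol; this step's own correction lies inside that range. For a further step of the class: take 0.8 kcal/mol off its electronic reaction energy to obtain the one in free energy; margin 0.7 kcal/mol, that range's farthest reach from its median; what the margin covers is the correction's spread, not the error of a reaction energy. This step by the coarser rule: 32.9 kcal/mol unchanged, against 32.4 kcal/mol from the calculation, a gap of 0.5 kcal/mol, inside that rule's margin of 2.8 kcal/mol. With the class known, 32.9 kcal/mol less 0.8 kcal/mol comes to 32.1 kcal/mol, which leaves 0.3 kcal/mol to the computed 32.4 kcal/mol, inside the class's margin of 0.7 kcal/mol; of the two the class's rule lands nearer.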